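`O=[C:4]1[CH2:5][CH:7]=[CH:2][C@H:8](c2ccc(C(F)(F)F)cc2)[O:3]1`

How does the loss of carbon dioxide from this lactone change when the group on C8 goes from 4-(trifluoromethyl)phenyl to trifluoromethyl?

Let us begin with the drawings, `O=[C:4]1[CH2:5][CH:7]=[CH:2][C@H:8](c2ccc(C(F)(F)F)cc2)[O:3]1` and `O=[C:4]1[CH2:5][CH:7]=[CH:2][C@@H:8](C(F)(F)F)[O:3]1`. Each has a six-membered ring holding C4, C5, C7, C2, C8 and O3. The group that varies stands on C8, an atom that loses a bond. Two bonds break, C5-C4 and C8-O3. O3-C4 rises to a double bond and the carbon dioxide leaves. In the chain that stays behind, C5-C7 and C2-C8 each rise to a double bond, and C7-C2 drops to a single bond.

Now take what a forecaster could say from the structures alone. The forecaster reasoned that C8 would take on partial positive and radical character as its bond to oxygen stretched. An aryl ring on C8 should spread that character through its pi system. The forecaster thought the para trifluoromethyl group would blunt this help slightly. A trifluoromethyl group right on C8 would have no pi system to share and should destabilize the transition state. It expected the 4-(trifluoromethyl)phenyl member to have the lower barrier, and it put a figure on the gap between the two.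

What follows is electronic energy at ωB97M-V/def2-TZVP on geometries from B3LYP-D3(BJ)/def2-SVP in the gas phase wherever nothing else is named, with each barrier counted from the reactant at its lowest located minimum. The blind forecast that the 4-(trifluoromethyl)phenyl member would have the lower barrier holds: the barrier in electronic energy above the reactant at its lowest located minimum at ωB97M-V/def2-TZVP//B3LYP-D3(BJ)/def2-SVP in the gas phase for the 4-(trifluoromethyl)phenyl member, 45.9 kcal/mol, is lower than that for the trifluoromethyl member, 57.4 kcal/mol. On the size of the gap, the blind forecast of 6.0 kcal/mol for the gap by which the 4-(trifluoromethyl)phenyl member would lie below the other, both barriers taken in electronic energy above the reactant at its lowest located minimum at ωB97M-V/def2-TZVP//B3LYP-D3(BJ)/def2-SVP in the gas phase, came out 5.5 kcal/mol too small. Set side by side, the barrier in electronic energy above the reactant at its lowest located minimum at ωB97M-V/def2-TZVP//B3LYP-D3(BJ)/def2-SVP in the gas phase of the trifluoromethyl member lies 11.5 kcal/mol above that of the 4-(trifluoromethyl)phenyl member.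

Next come the transition states, one bond at a time. Bond orders are Wiberg bond orders in the IAO basis, at B3LYP-D3(BJ)/def2-SVP. The group sits on C8, and the bond to ask about next is C8-O3. The two members are about the same in the mean share of their change in bond order that the two breaking bonds have made and the share of its change in bond order that C8-O3 has made, all at the transition state. The other breaking bond is C5-C4: C5-C4 has covered 37% of the way to its product bond order at the transition state of the 4-(trifluoromethyl)phenyl member, and C5-C4 has covered 42% of the way to its product bond order at the transition state of the trifluoromethyl member. Within each member, the two breaking bonds stand like this: C8-O3 is further along than C5-C4 at the transition state of the 4-(trifluoromethyl)phenyl member, and at the transition state of the trifluoromethyl member, C5-C4 is less advanced than C8-O3.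

How evenly do the bonds change overall? The synchronicity at the transition state of the trifluoromethyl member, 0.75, is larger than that at the transition state of the 4-(trifluoromethyl)phenyl member, 0.66. As for the place of the saddle point on the path, the transition state is central in both members.

Then look at where the step ends, with carbon dioxide and the diene apart: the reaction energy in electronic energy between the separate, relaxed molecules of the two sides at ωB97M-V/def2-TZVP//B3LYP-D3(BJ)/def2-SVP in the gas phase for the 4-(trifluoromethyl)phenyl member, 0.4 kcal/mol, is lower than that for the trifluoromethyl member, 3.4 kcal/mol. To close, here are the two barriers once again: the barrier in electronic energy above the reactant at its lowest located minimum at B3LYP-D3(BJ)/def2-SVP in the gas phase for the trifluoromethyl member, 49.4 kcal/mol, is higher than that for the 4-(trifluoromethyl)phenyl member, 38.0 kcal/mol.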